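`O=c1o[cH:1][c:6](-c2ccccc2)[cH:3][cH:2]1.CS[C:9]#[CH:5]`

C2-C9 and C1-C5 are the bonds to be made in `O=c1o[cH:1][c:6](-c2ccccc2)[cH:3][cH:2]1.CS[C:9]#[CH:5]>>CS[C:9]1=[CH:5][C@@H:1]2OC(=O)[C@H:2]1[CH:3]=[C:6]2c1ccccc1`, none is to be broken, and the question is what barrier this step carries. The step drawn here, read from left to right, is a Diels-Alder reaction of a 2-pyrone with an alkyne. The pyrone `O=c1[cH:2][cH:3][c:6](-c2ccccc2)[cH:1]o1` has a six-membered ring that runs from the carbonyl carbon through the ring oxygen to C1, on to C6, C3 and C2, and back to the carbonyl carbon. C1 is bonded to the ring oxygen and bears one hydrogen. C6 bears the phenyl group. C3 bears one hydrogen. C2 is bonded to the carbonyl carbon and bears one hydrogen. The four ring carbons C1, C6, C3 and C2 make up the diene, with C1 and C2 as its ends. The alkyne `[CH:5]#[C:9]SC` has two reacting carbons: C9 bears the methylthio group, and C5 is the terminal carbon and bears one hydrogen. C2 joins C9, the carbon with the methylthio group, and C1 joins the terminal carbon C5. Within the diene, C3-C6 rises to a double bond, while C2-C3 drops to a single bond and C6-C1 drops to a single bond. In the alkyne, C9-C5 drops to a double bond. The product `CS[C:9]1=[CH:5][C@@H:1]2OC(=O)[C@H:2]1[CH:3]=[C:6]2c1ccccc1` has a new ring of six carbons, C1, C5, C9, C2, C3 and C6, and the ring oxygen and the carbonyl carbon now form an ester bridge between C1 and C2. C1 now bears its hydrogen, the ring oxygen, C6 and C5; C2 bears its hydrogen, the carbonyl carbon, C3 and C9. Geometries from B3LYP-D3(BJ)/def2-SVP; on them electronic energies in the gas phase, barriers from the separated molecules. From B3LYP-D3(BJ)/def2-SVP to B3LYP-D3(BJ)/def2-TZVP this step's barrier goes from 13.4 kcal/mol to 15.8 kcal/mol: by +2.4 kcal/mol. For that change the class's median is +3.7 kcal/mol over 163 steps computed alike; eight of ten lie between +2.9 kcal/mol and +4.6 kcal/mol; this step lies under the lower end of that span. For a next step of this class computed alike: add the class's median to the barrier at B3LYP-D3(BJ)/def2-SVP and allow for 0.9 kcal/mol: in eight of ten or more of these steps the sum lay that near the barrier at B3LYP-D3(BJ)/def2-TZVP. For this step the sum did not come within the allowance: 17.1 kcal/mol, 1.3 kcal/mol from its barrier at B3LYP-D3(BJ)/def2-TZVP; without the median added the miss is 2.4 kcal/mol; this step is itself among the 163 steps counted.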